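In `CC/[CH:6]=[NH+:9]\[CH-:5]C.C[CH2:1]C>>CC[CH2:6][NH:9][CH:5](C)[CH:1](C)C`, C5-C1 and C6-H1 have to be made and C1-H1 has to be broken: what does the barrier of this step come to, and what is to be allowed for on a next step of its class? This step is classed by the bonds that change in it: a carbon-carbon bond forms, a carbon-hydrogen bond forms, a carbon-hydrogen bond breaks and a carbon-nitrogen double bond becomes a single bond; the other members are steps that start from two molecules, taken from a public data set and computed anew, that share this pattern. In the steps of one class the same bonds change and the same ones share an atom; the members have at most 10 non-hydrogen atoms.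

The first reactant, `CC/[CH:6]=[NH+:9]\[CH-:5]C`, is an open chain with C5, N9 and C6 at its centre. C5 carries the negative formal charge, a methyl group and one hydrogen. N9 carries the positive formal charge and one hydrogen, and it is joined to C5 by a single bond and to C6 by a double bond. C6 carries an ethyl group and one hydrogen. The second reactant, `C[CH2:1]C`, is propane: C1 is its central carbon, with two methyl groups and two hydrogens, and H1 is one of these hydrogens. C5-C1 forms between the negatively charged carbon and the central carbon of propane. C1-H1 breaks, and C6-H1 forms in the same step, while C6-N9 drops to a single bond. At the saddle point the reacting atoms C1, H1, C6, N9 and C5 form a ring of five atoms. In the product, `CC[CH2:6][NH:9][CH:5](C)[CH:1](C)C`, a neutral secondary amine, C1 bears C5 in place of H1, C6 bears a second hydrogen, and N9 holds single bonds to C5 and C6 with no formal charge.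

On geometries from B3LYP-D3(BJ)/def2-SVP throughout: electronic energies in the gas phase, with barriers from the separated molecules. +3.1 kcal/mol: by so much this step's barrier moves from B3LYP-D3(BJ)/def2-SVP, 31.6 kcal/mol, to ωB97M-V/def2-TZVP, 34.7 kcal/mol. That move has a median of +3.1 kcal/mol in its class (78 steps computed alike) and runs from +1.0 kcal/mol to +6.3 kcal/mol in eight of ten: this step lies inside that span. The class's median move, +3.1 kcal/mol, is smaller than the allowance: on a next step of this class computed alike it is the allowance that counts: 3.2 kcal/mol around the barrier at B3LYP-D3(BJ)/def2-SVP with the median added, as in eight of ten or more of these steps. If nothing is added, this step's barrier at B3LYP-D3(BJ)/def2-SVP is 3.1 kcal/mol off the one at ωB97M-V/def2-TZVP; adding the median gives 34.7 kcal/mol and leaves 0.0 kcal/mol: within the allowance. This step belongs to the 78 steps counted.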